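The bonds at stake in `CC(=O)c1ccc(-c2cn[c:8]([N:4]=[N+:5]=[N-:9])[n:7]c2)cc1>>CC(=O)c1ccc(-c2cn[c:8]3[n:4][n:5][n:9][n:7]3c2)cc1` are N7-N9, C8-N4 and N5-N9. As drawn, from left to right, this step is an azide-tetrazole ring closure. The reactant is built on a pyrimidine, a six-membered ring with two nitrogen atoms, N7 and an unlabelled one, each bonded to the ring carbon C8. C8 carries the azide group through N4. The azide chain runs from N4 through N5 to the terminal atom N9, and it is drawn with two double bonds, a formal positive charge on N5 and a formal negative charge on N9. N7 is bonded to C8 and to a ring carbon that bears hydrogen. The ring carbon opposite C8 carries a phenyl ring, and that phenyl ring carries an acetyl group at the position opposite the pyrimidine. None of the bonds of the phenyl ring or the acetyl group is among those that change. The step joins the terminal azide atom to the ring nitrogen: N7-N9 forms, and it is the one new bond. C8-N4, drawn as a single bond in the azide, gains double-bond character. N5-N9 is drawn as a double bond in the azide. No bond breaks, and reactant and product are isomers. The product has a new five-membered ring of C8, N4, N5, N9 and N7, which shares C8 and N7 with the six-membered ring. N7 now bears three ring bonds, and the product is drawn with no formal charges. On geometries from B3LYP-D3(BJ)/def2-SVP throughout: electronic energies in the gas phase, with barriers from the reactant at its lowest located minimum. This step's barrier is 25.0 kcal/mol at B3LYP-D3(BJ)/def2-SVP and 24.1 kcal/mol at ωB97M-V/def2-TZVP: it moves by -0.9 kcal/mol. For that change the class's median is -0.4 kcal/mol over 355 steps computed alike; eight of ten lie between -1.0 kcal/mol and +0.8 kcal/mol; this step lies inside that span. The class's median move, -0.4 kcal/mol, is small: what counts on a next step of this class computed alike is the allowance: the barrier at B3LYP-D3(BJ)/def2-SVP with the median added came within 1.2 kcal/mol of the barrier at ωB97M-V/def2-TZVP in eight of ten or more of these steps. Held against this step: the sum, 24.6 kcal/mol, lies 0.5 kcal/mol from the barrier at ωB97M-V/def2-TZVP, 24.1 kcal/mol: inside the allowance.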